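Two bonds have to be made in `C[N-:2][N+:3]#[C:6]C(F)(F)F.C=[C:5]=[CH2:4]>>C=[C:5]1[N:2](C)[N:3]=[C:6](C(F)(F)F)[CH2:4]1`, C6-C4 and N2-C5, and no pair of atoms bonded on the left comes apart on the right. The remaining changes lie in the multiple bonds: C6-N3 drops to a double bond and C4-C5 drops to a single bond. N2-N3 is drawn as a single bond on both sides.

Read along the nitrile imine, the chain runs from a methyl group on N2, through N3, to C6, which bears the trifluoromethyl group. N2 carries the formal negative charge, N3 carries the formal positive charge, and a triple bond joins N3 to C6. The ends of this three-atom unit, N2 and C6, are the atoms that take up the new bonds.

The allene has a central carbon, C5, with a double bond to each of two methylene ends, and only one of those ends, C4, is labelled. The nitrogen N2 goes to the central carbon, and C6 goes to the methylene end C4. The other methylene end takes part in no bond change as drawn: its double bond to C5 stands on both sides of the reaction, and in the product it lies outside the ring.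

As drawn, the product holds a ring of five atoms, N2, N3, C6, C4 and C5, linked in that sequence and back to N2. In that ring N2 keeps the methyl group, C6 keeps the trifluoromethyl group and has a double bond to N3, and C4 is a ring methylene between C6 and C5. No atom of the product carries a formal charge. At the saddle point the reacting atoms form a ring of five atoms.

Each number in a solvent rests on single points at the gas-phase geometries, in electronic energy at B3LYP-D3(BJ)/def2-SVP, and is set against the gas phase; the barrier is counted from the complex of the two partners; up to 0.5 kcal/mol counts as about the same. For this step the calculation gives a barrier of 9.8 kcal/mol in the gas phase. The conductor-like model raises the barrier by 0.8 kcal/mol in acetonitrile and raises it by 0.5 kcal/mol in toluene: the second counts as about the same as in the gas phase. SMD raises the barrier by 0.9 kcal/mol in acetonitrile and raises it by 0.7 kcal/mol in toluene. Which of the two continuum models is used, the conductor-like one or SMD, moves the barrier by no more than 0.5 kcal/mol for either solvent. The charges are IAO charges. The labelled atoms are N2 and N3 of the nitrile imine, C6, the carbon that bears the trifluoromethyl group, and C4 and C5 of the allene, the methylene end and the central carbon; at them C6-C4 and N2-C5 form, C6-N3 drops to a double bond and C4-C5 drops to a single bond. The labelled atoms bear 0.17 e less charge, whatever its sign, at the transition state than at the reactant end of the path. Of every 100 steps computed alike whose labelled atoms bear over 0.10 e less charge, signs aside, at the transition state, acetonitrile in the conductor-like model lowers the barrier in 31, leaves it about the same in 36 and raises it in 33: this step is one of the 33 with the higher barrier; in SMD acetonitrile raises this step's barrier.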